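Groups on the reacting atoms, read off the drawing: `CC(=O)[N-:1]/[N+:3](C)=[N:4]/C.c1cncc([C:7]#[CH:8])c1>>CC(=O)[N:1]1[N:3](C)[N:4](C)[CH:8]=[C:7]1c1cccnc1`. One molecule is an open chain of three nitrogens. N1 carries an acetyl group and the formal negative charge. N3, the middle nitrogen, carries a methyl group and the formal positive charge, and it is double-bonded to N4, which carries the other methyl group. The second molecule is a pyridine with a carbon-carbon triple bond on the ring carbon meta to the ring nitrogen. C7 is the alkyne carbon attached to the pyridine ring, and C8 is the other end of the triple bond, carrying one hydrogen. Each end of the nitrogen chain meets one end of the triple bond: N4-C8 forms and N1-C7 forms in the same step, and no bond breaks outright. In that step N4-N3 drops to a single bond and C8-C7 drops to a double bond. What is new in the product is a five-membered ring of three nitrogens and two carbons, and no formal charge remains. For this reaction's class there is a card (the numbers of one class's reactions, counted together), made from 47 reactions that we computed ourselves; as drawn, each is a 1,3-dipolar cycloaddition of an azimine to an alkyne; without exception they pair an azimine that bears methyl groups on its middle nitrogen and one end nitrogen and a group on the other, with a terminal alkyne; where a reaction has more than one path, the card counts the one that bonds the substituted carbon of the alkyne to the end nitrogen of the dipole that bears no methyl group; in all they have 15 to 19 non-hydrogen atoms. Energies are electronic energies at ωB97M-V/def2-TZVP//B3LYP-D3(BJ)/def2-SVP in the gas phase; a barrier counts from the separated molecules. The card's barriers: median 15.1 kcal/mol; eight in ten from 11.3 kcal/mol to 17.7 kcal/mol. For a member left out, the estimate by the others' median lies 2.4 kcal/mol from its calculated barrier on the mean; it comes within two kcal/mol for 51% of the members. Made without this reaction, the estimate is 15.2 kcal/mol. The barrier that the calculation finds for this reaction is 14.5 kcal/mol. Against the card's middle eight tenths this barrier lies inside the span. By 0.7 kcal/mol the estimate is too high: a miss smaller than the card's mean error, 2.4 kcal/mol. At the saddle point, N4-C8: between 1.96 Å and 2.06 Å in eight of ten of the card's reactions, 2.02 Å by the card's estimate, 1.95 Å in the calculation; N1-C7: between 2.24 Å and 2.46 Å in eight of ten of the card's reactions, 2.33 Å by the card's estimate, 2.45 Å in the calculation. Of the two forming bonds, estimate and calculation have the same one as the longer: N1-C7.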